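`Br[c:3]1o[cH:9][cH:1][cH:2]1.c1coc(C[CH:8]=[O:7])c1`

Bromine sits on C3 of `Br[c:3]1o[cH:9][cH:1][cH:2]1`, and the ring oxygen is bonded to both C3 and C9, with C2 next to C3 and C1 next to C9. C9 carries a hydrogen. The other molecule, `c1coc(C[CH:8]=[O:7])c1`, brings an aldehyde group: C8 is double-bonded to O7, and C8 also holds a hydrogen and a methylene group. That methylene is bonded to a furan ring, which stays out of the change. The whole step as drawn is `Br[c:3]1o[cH:9][cH:1][cH:2]1.c1coc(C[CH:8]=[O:7])c1>>Br[C@:3]12O[C@H:9]([CH:1]=[CH:2]1)[O:7][C@H:8]2Cc1ccco1`.

As drawn, from left to right, this step is a hetero-Diels-Alder reaction of a diene with a heterodienophile.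

Two bonds form, C3-C8 and C9-O7. C8-O7 drops to a single bond, C3-C2 and C1-C9 drop to single bonds, and C2-C1 rises to a double bond. C3 keeps its bromine, and the ring oxygen stays on both C3 and C9, now as a bridge. At the saddle point the reacting atoms form a ring of six atoms, and its shape is exo. That saddle point and the minima on both sides were optimised at B3LYP-D3(BJ)/def2-SVP, and every other level here is a single point on those geometries.

How high is the barrier, and how far does the number differ from one level to the next? What follows is electronic energy at B3LYP-D3(BJ)/def2-SVP in the gas phase, with each barrier counted from the separated molecules, wherever nothing else is named.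

Take the three single points one at a time. For the first of them, from B3LYP-D3(BJ)/def2-SVP to B3LYP/6-31G(d)//B3LYP-D3(BJ)/def2-SVP the barrier, counted from the separated molecules, rises by 5.6 kcal/mol; both barriers are in electronic energy in the gas phase. On the second, from B3LYP-D3(BJ)/def2-SVP to M06-2X/def2-TZVP//B3LYP-D3(BJ)/def2-SVP the barrier, counted from the separated molecules, rises by 2.4 kcal/mol; both barriers are in electronic energy in the gas phase. On the third, from B3LYP-D3(BJ)/def2-SVP to ωB97X-D/def2-TZVP//B3LYP-D3(BJ)/def2-SVP the barrier, counted from the separated molecules, rises by 4.4 kcal/mol; both barriers are in electronic energy in the gas phase.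

What are the barriers themselves? The geometry's own level opens the series, and the saddle point carries a barrier of 23.5 kcal/mol at B3LYP-D3(BJ)/def2-SVP in the gas phase, in electronic energy, above the separated molecules. The first single point comes out with a barrier of 29.1 kcal/mol at B3LYP/6-31G(d)//B3LYP-D3(BJ)/def2-SVP in the gas phase, in electronic energy, above the separated molecules. The second brings a barrier of 25.9 kcal/mol at M06-2X/def2-TZVP//B3LYP-D3(BJ)/def2-SVP in the gas phase, in electronic energy, above the separated molecules. For the third, the calculation arrives at a barrier of 27.9 kcal/mol at ωB97X-D/def2-TZVP//B3LYP-D3(BJ)/def2-SVP in the gas phase, in electronic energy, above the separated molecules.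

And the two ends of the step, the bridged product against the two starting molecules? The optimised structures give a 3.1 kcal/mol reaction energy at B3LYP-D3(BJ)/def2-SVP in the gas phase, in electronic energy, between the separate, relaxed molecules of the two sides. The first single point comes to an 8.0 kcal/mol reaction energy at B3LYP/6-31G(d)//B3LYP-D3(BJ)/def2-SVP in the gas phase, in electronic energy, between the separate, relaxed molecules of the two sides. The second brings a 0.1 kcal/mol reaction energy at M06-2X/def2-TZVP//B3LYP-D3(BJ)/def2-SVP in the gas phase, in electronic energy, between the separate, relaxed molecules of the two sides. The third closes the series with a 2.6 kcal/mol reaction energy at ωB97X-D/def2-TZVP//B3LYP-D3(BJ)/def2-SVP in the gas phase, in electronic energy, between the separate, relaxed molecules of the two sides.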